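Which number is "the barrier" of this step, when one saddle point seems to carry several?

Begin with the bonds to be made and broken, in the reaction as drawn: `C[C:6]1=[CH:3][CH:1]=[CH:8]C1.c1coc(C[CH:5]=[O:2])n1>>C[C@@:6]12C[C@@H:8]([CH:1]=[CH:3]1)[C@@H:5](Cc1ncco1)[O:2]2`. Two bonds form, C8-C5 and C6-O2. C5-O2 drops to a single bond. C8-C1 drops to a single bond, C3-C6 drops to a single bond, and C1-C3 rises to a double bond.

As drawn, from left to right, this step is a hetero-Diels-Alder reaction of a diene with a heterodienophile.

C6 carries the methyl group in the five-membered ring of the diene. C5 is the aldehyde carbon, with a methylene link to a second five-membered ring that contains oxygen and nitrogen. The ring methylene carbon between C6 and C8 takes no part in these changes. At the transition state the reacting atoms form a ring of six atoms, and the shape is endo.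

Now your question splits in three. How high does the saddle point stand? From where is that height counted? And what happens to the figure when the geometries stay and the method for the energy changes?

Before any figure, the convention: the level is ωB97M-V/def2-TZVP//B3LYP-D3(BJ)/def2-SVP in the gas phase, the energies are given in electronic energy and a barrier is counted from the separated molecules, unless something else is named. For this step the calculation gives a 13.3 kcal/mol barrier at ωB97M-V/def2-TZVP//B3LYP-D3(BJ)/def2-SVP in the gas phase, in electronic energy, above the separated molecules.

Take the starting point next. Two partners can be counted from as separate molecules, or from the complex they form as they meet. The same saddle point also carries a 19.4 kcal/mol barrier at ωB97M-V/def2-TZVP//B3LYP-D3(BJ)/def2-SVP in the gas phase, in electronic energy, above the complex of the two partners.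

The distance between those two zeros has a figure of its own on the level used for the geometries. Counted from the complex of the two partners the barrier in electronic energy at B3LYP-D3(BJ)/def2-SVP in the gas phase is 8.0 kcal/mol higher than counted from the separated molecules. Keep basis-set superposition in mind: with a double-zeta basis, partners that sit close use each other's basis functions, so the complex and the saddle point both come out a few kcal/mol too low relative to the separated molecules.

Now leave the starting point alone and turn to the method. On the geometries optimised at B3LYP-D3(BJ)/def2-SVP, the saddle point's and those of the minima on both sides, the barrier in electronic energy above the separated molecules in the gas phase comes to 9.8 kcal/mol at B3LYP-D3(BJ)/def2-SVP, 12.3 kcal/mol at ωB97X-D/def2-SVP, 15.5 kcal/mol at ωB97X-D/def2-TZVP and 13.3 kcal/mol at ωB97M-V/def2-TZVP.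

Take the shifts one at a time: going from B3LYP-D3(BJ)/def2-SVP to ωB97X-D/def2-SVP//B3LYP-D3(BJ)/def2-SVP, in electronic energy in the gas phase, raises the barrier, counted from the separated molecules, by 2.5 kcal/mol. Likewise, going from B3LYP-D3(BJ)/def2-SVP to ωB97X-D/def2-TZVP//B3LYP-D3(BJ)/def2-SVP, in electronic energy in the gas phase, raises the barrier, counted from the separated molecules, by 5.7 kcal/mol.

Last, where does the step lead? The step has a -5.5 kcal/mol reaction energy at B3LYP-D3(BJ)/def2-SVP in the gas phase, in electronic energy, between the minima at the two ends of the path. The path also shows a -10.5 kcal/mol reaction energy at ωB97M-V/def2-TZVP//B3LYP-D3(BJ)/def2-SVP in the gas phase, in electronic energy, between the minima at the two ends of the path.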